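`O=[C:1]1[O:7][CH2:9][C@@H:6]1Cl`

On C6 of the lactone `O=[C:1]1[O:7][CH2:9][C@@H:6]1Cl` stands a chlorine atom; on C6 of `O=[C:1]1[O:7][CH2:9][C@@H:6]1c1ncco1` stands an oxazol-2-yl ring, joined through its carbon between nitrogen and oxygen. Nothing else in the two molecules differs. Each has a four-membered ring made of a carbonyl carbon, a ring oxygen, a methylene carbon and the carbon that bears the varied group. In labels, C1 is the carbonyl carbon, bonded to O7 and to C6, and O7 is bonded to the methylene carbon C9, which closes the ring onto C6. The varied group therefore sits directly on a reacting atom, one that gives up its bond to C1. For the chloro member the step is `O=[C:1]1[O:7][CH2:9][C@@H:6]1Cl>>O=[C:1]=[O:7].Cl[CH:6]=[CH2:9]`. C6-C1 and C9-O7 break. Carbon dioxide, `O=C=O`, leaves, and the alkene that remains is `C=CCl` in one member and `C=Cc1ncco1` in the other.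

From these structures one would expect the group on C6 to decide the barrier. The forecaster reasoned that positive charge and radical character would develop on C6. It argued that a chlorine atom should give only weak lone-pair help there. It also thought that chlorine should offer no conjugation to the radical character. The forecaster pictured the oxazol-2-yl ring conjugating with C6-C9 as that bond gained double-bond character. It reasoned that the ring would spread both kinds of character at C6. It judged that the ring nitrogen and oxygen would temper this help without removing it. The forecaster concluded that the oxazol-2-yl member should have the lower barrier, and it guessed a size for the gap between the two.

Unless something else is named, an energy here is an electronic energy at ωB97M-V/def2-TZVP on geometries from B3LYP-D3(BJ)/def2-SVP in the gas phase, and a barrier is counted from the reactant at its lowest located minimum. On the order of the two barriers, the blind forecast that the oxazol-2-yl member would have the lower barrier holds: the barrier in electronic energy above the reactant at its lowest located minimum at ωB97M-V/def2-TZVP//B3LYP-D3(BJ)/def2-SVP in the gas phase for the oxazol-2-yl member, 40.8 kcal/mol, is lower than that for the chloro member, 44.9 kcal/mol. In the calculation, the barrier in electronic energy above the reactant at its lowest located minimum at ωB97M-V/def2-TZVP//B3LYP-D3(BJ)/def2-SVP in the gas phase of the chloro member lies 4.1 kcal/mol above that of the oxazol-2-yl member. The blind forecast of 3.0 kcal/mol for the gap by which the oxazol-2-yl member would lie below the other, both barriers taken in electronic energy above the reactant at its lowest located minimum at ωB97M-V/def2-TZVP//B3LYP-D3(BJ)/def2-SVP in the gas phase, came out 1.1 kcal/mol too small, which counts as a hit.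

Next comes the transition state of each member. The bond orders are of Wiberg's kind, in the IAO basis and the charges are IAO charges, at B3LYP-D3(BJ)/def2-SVP. The group stands on C6. The bond to ask about next is C6-C1, and then C9-O7. Side by side, the two members are about the same in the share of its change in bond order that C6-C1 has made, the share of its change in bond order that C9-O7 has made and the charge on C1, all at the transition state. Within the chloro member, at the transition state of the chloro member, C6-C1 is less advanced than C9-O7. On where the transition state stands between the two sides, the transition state is central in both members.

At C6 itself, the charge on C6 at the transition state of the oxazol-2-yl member, -0.29 e, is more negative than that at the transition state of the chloro member, -0.26 e. The positive charge that the forecaster expected on C6 does not appear as a net charge in either transition state, though the change from the reactant is not given here. The oxazol-2-yl member shows C9 with a charge of -0.03 e at the transition state of the oxazol-2-yl member and O7 with a charge of -0.44 e. The chloro member has C9 with a charge of -0.05 e at the transition state of the chloro member and O7 with a charge of -0.46 e.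

Where the step ends, the reaction energy in electronic energy between the separate, relaxed molecules of the two sides at ωB97M-V/def2-TZVP//B3LYP-D3(BJ)/def2-SVP in the gas phase for the oxazol-2-yl member, -14.0 kcal/mol, and that for the chloro member, -14.2 kcal/mol, are about the same. Finally, the barrier in electronic energy above the reactant at its lowest located minimum at B3LYP-D3(BJ)/def2-SVP in the gas phase for the chloro member, 41.3 kcal/mol, is higher than that for the oxazol-2-yl member, 36.9 kcal/mol.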